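Question: which bonds change in this step, between which atoms, and what sits at the atoms that react?

As drawn, the reaction is `CC[C@@:4]1(c2ccccc2OC)[CH2:9][C:7](=O)[O:2]1>>CC[C:4](c1ccccc1OC)=[CH2:9].O=[C:7]=[O:2]`. As drawn, from left to right, this step is a loss of carbon dioxide from a beta-lactone ([2+2] cycloreversion to an alkene).

C4 carries an ethyl group and an ortho-methoxyphenyl group, and it bears no hydrogen. Its two remaining bonds go to C9 and O2, members of the four-membered lactone ring, which C7 completes. C4 is the stereocentre of the reactant. C9 is a methylene carbon, with two hydrogens, and it stands between C4 and C7. C7 is the carbonyl carbon of the lactone: it has a double bond to an oxygen outside the ring and a single bond to the ring oxygen O2.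

Two bonds break, C9-C7 and C4-O2, and both belong to the ring. The one ring gives two separate molecules, each with two of the former ring atoms. C9-C4 rises to a double bond. The organic product `[CH2:9]=[C:4](CC)c1ccccc1OC` is an alkene with C9 as its methylene end, and the stereocentre at C4 is gone. O2-C7 rises to a double bond as well. C7 now has two double bonds to oxygen, one to O2 and one to the former carbonyl oxygen, and these three atoms make up the second product, `O=C=O`.

A solvent model enters by single points alone, on the geometries optimised in the gas phase; a barrier is counted from the reactant at its lowest located minimum; the barriers told here are electronic energies, all at B3LYP-D3(BJ)/def2-SVP. In the gas phase this step's barrier is 31.2 kcal/mol; in a conductor-like polarizable continuum model of toluene it is 27.2 kcal/mol: a change of -4.0 kcal/mol. Among the steps counted for the class, 172 in all, eight of ten shifts lie from -3.5 kcal/mol to -0.3 kcal/mol, around a median of -2.1 kcal/mol; this step belongs to those counted and lies below that span. Should a further step of the class come up, to get the barrier in the conductor-like model of toluene, take 2.1 kcal/mol off the one in the gas phase, the margin being 1.8 kcal/mol, the span's greatest distance from the median; such a margin leaves the continuum model's own error aside; more than half of the median shift is margin here (1.8 kcal/mol of 2.1 kcal/mol): the direction carries to a further step, the size much less so. On the present step 31.2 kcal/mol less 2.1 kcal/mol comes out at 29.1 kcal/mol, and the calculation in the conductor-like model of toluene has 27.2 kcal/mol; the gap, 1.9 kcal/mol, lies outside the margin; with nothing taken off the gap would be 4.0 kcal/mol. B3LYP-D3(BJ)/def2-SVP puts this step's gas-phase barrier too low: on the same geometries ωB97M-V/def2-TZVP gives 38.4 kcal/mol.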